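Student: What has to happen to the atoms in `COC(=O)C[N+:5](=[CH2:1])[CH-:4][C:7](C)=[C:2](C)[CH3:9]>>COC(=O)C[N:5]([CH3:1])/[CH:4]=[C:7](/C)[C:2](C)=[CH2:9]`?

Tutor: One bond has to be made, H9-C1, and one has to be broken, H9-C9. The step drawn here, read from left to right, is a [1,6] shift of hydrogen from a methyl group, cis to the dipole on the far carbon of the vinyl group, to the methylene end of a vinyl azomethine ylide, giving an N-methyl-1-aminodiene. On the left stands `[CH2:1]=[N+:5]([CH-:4][C:7](C)=[C:2](C)[CH3:9])CC(=O)OC`, a molecule that is neutral overall and carries two formal charges, plus on N5 and minus on C4. A methyl ester hangs on a methylene arm at N5. C1 is the methylene end, with two hydrogens as drawn and a double bond to N5. C9 is one of the two methyl carbons on C2, and H9 is one of its three hydrogens. On the right stands `[CH2:9]=[C:2](C)/[C:7](C)=[CH:4]\[N:5]([CH3:1])CC(=O)OC`, where no atom carries a formal charge. C1 now has three hydrogens and is a methyl group on N5, which is a neutral nitrogen with three single bonds. C9 keeps two hydrogens and is a methylene end on C2. N5-C1 drops to a single bond. C2-C7 drops to a single bond. C7-C4 rises to a double bond, and C9-C2 rises to a double bond. As drawn, N5 and C2 stand cis across C7-C4. A single level serves throughout, B3LYP-D3(BJ)/def2-SVP in the gas phase, for geometries and harmonic frequencies too; for both reaction energies the reactant side's energy is taken off the product side's: a difference between the reactant and the product, each at its lowest located minimum; in this class one molecule becomes another; each species counts as an ideal gas at 1 atm, 298.15 K; what is called the entropy term is minus the temperature times the change of entropy: plus where entropy is lost, minus where it is gained. A correction of +1.4 kcal/mol leads from this step's reaction energy of -25.2 kcal/mol in electronic energy to -23.8 kcal/mol in free energy. The entropy term, taken alone, is +0.5 kcal/mol: the number of molecules does not change, so translation stays and most of rotation too; what is left of the correction, +0.9 kcal/mol, is zero-point energy and thermal enthalpy. Leaving the class aside and counting all 17,607 computed steps in which one molecule becomes another, none larger than 26 non-hydrogen atoms, the corrections have their median at +0.1 kcal/mol; -1.6 kcal/mol to +3.1 kcal/mol holds four in five; for any such step of a class not counted here the rule by the count of molecules lets the electronic reaction energy stand as the estimate; margin 3.0 kcal/mol. In this one class 127 steps are counted: median correction +1.4 kcal/mol, four fifths of them between +0.3 kcal/mol and +2.5 kcal/mol; this step lies inside that range. The reaction energy in free energy of a further step of this class is estimated as its electronic reaction energy plus 1.4 kcal/mol, the margin being 1.1 kcal/mol, which is that range's greatest distance from the median and holds at least four in five of the counted corrections; such a margin covers the correction alone and says nothing of how accurate either reaction energy is; the class's margin, 1.1 kcal/mol, is more than half of its median correction's 1.4 kcal/mol: the class's rule tells the sign of the correction rather than its size. This step by the count of molecules: -25.2 kcal/mol unchanged, against -23.8 kcal/mol from the calculation, a gap of 1.4 kcal/mol, inside the count's margin of 3.0 kcal/mol. The class's rule on this step: -25.2 kcal/mol plus 1.4 kcal/mol gives -23.8 kcal/mol, which is the computed value to the tenth; on this step the class's rule is the closer of the two.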